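Start with what the drawings show. In the bromo member, `O=C=CBr` meets a second molecule of the same formula, `O=C=CBr`, and the two close to the four-membered ring of `O=[C:6]1[C@H:4](Br)[C:7](=O)[C@H:1]1Br`. In the isopropyl member, `CC(C)[CH:4]=[C:7]=O` takes the place of one of them, and the ring of `CC(C)[C@H:4]1[C:7](=O)[C@H:1](Br)[C:6]1=O` results. The one change is the group on C4, and C4 is itself a reacting atom. C4-C6 forms, and C7-C1 forms in the same step, while C4-C7 and C1-C6 each drop to a single bond. The bromine on C1 stays in both members.

What should that one change do? The forecaster reasoned that the approach of C4 to C6 would be the important event, with the other bond trailing. It argued that the barrier should answer mainly to how nucleophilic C4 is and how electrophilic C6 is. The forecaster thought that bromine on C4 would pull density out of that carbon. An isopropyl group there should donate density and make C4 the stronger nucleophile, with the bromine-bearing molecule as a matched electrophile. The forecaster concluded that this match should give the isopropyl member the lower barrier, and it guessed a definite gap.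

Unless something else is named, an energy here is an electronic energy at ωB97M-V/def2-TZVP on geometries from B3LYP-D3(BJ)/def2-SVP in the gas phase, and a barrier is counted from the separated molecules. As for the ranking of the two members, the blind forecast that the isopropyl member would have the lower barrier holds: the barrier in electronic energy above the separated molecules at ωB97M-V/def2-TZVP//B3LYP-D3(BJ)/def2-SVP in the gas phase for the bromo member, 17.0 kcal/mol, is higher than that for the isopropyl member, 10.9 kcal/mol. The blind forecast of 3.0 kcal/mol for the gap by which the isopropyl member would lie below the other, both barriers taken in electronic energy above the separated molecules at ωB97M-V/def2-TZVP//B3LYP-D3(BJ)/def2-SVP in the gas phase, came out 3.1 kcal/mol too small. In the calculation, the barrier in electronic energy above the separated molecules at ωB97M-V/def2-TZVP//B3LYP-D3(BJ)/def2-SVP in the gas phase of the isopropyl member lies 6.1 kcal/mol below that of the bromo member.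

That leaves the question of what each transition state looks like. Charges are IAO charges and bond orders are Wiberg bond orders in the IAO basis, at B3LYP-D3(BJ)/def2-SVP. The group stands on C4, and the next bond to ask about is C4-C6. How far has it come, set against C7-C1, in each member? At the transition state of the bromo member, C7-C1 is less advanced than C4-C6, and at the transition state of the isopropyl member, C7-C1 is less advanced than C4-C6. How long is C4-C6 in each? C4-C6 at the transition state of the isopropyl member, 1.69 Å, is shorter than that bond at the transition state of the bromo member, 1.81 Å. And the other forming bond, C7-C1? C7-C1 at the transition state of the isopropyl member, 2.67 Å, is shorter than that bond at the transition state of the bromo member, 2.77 Å. Where on the path does each saddle point sit? The transition state of the bromo member is early, while the transition state of the isopropyl member is central.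

What charge sits on C4, the atom that carries the changed group? The charge on C4 at the transition state of the bromo member, -0.31 e, is more negative than that at the transition state of the isopropyl member, -0.22 e. The atoms of the other new bond come next: the two members are about the same in the charge on C7 and the charge on C1, all at the transition state. Where does each step end? The reaction energy in electronic energy between the separate, relaxed molecules of the two sides at ωB97M-V/def2-TZVP//B3LYP-D3(BJ)/def2-SVP in the gas phase for the bromo member, -31.3 kcal/mol, and that for the isopropyl member, -31.5 kcal/mol, are about the same.

Does the C4-C6 distance at the transition state go along with the barrier here?

In this pair the lower barrier in electronic energy above the separated molecules at ωB97M-V/def2-TZVP//B3LYP-D3(BJ)/def2-SVP in the gas phase goes with the shorter C4-C6 distance at the transition state.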